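A: Look at the ring in `COC(=O)O[C:7]1=[CH:2][CH2:6][S:1](=O)(=O)[C@@H:8]1C`. Sulfur S1 is bonded to C6 and to C8, C6 is a methylene, C8 bears a methyl group, and C2 and C7 carry the ring double bond. The methoxycarbonyloxy group sits on C7.
B: And the partner?
A: `COc1ccc([C:7]2=[CH:2][CH2:6][S:1](=O)(=O)[C@H:8]2C)cc1` has the same ring, with the 4-methoxyphenyl group in that place on C7.
B: Which bonds are in play?
A: C6-S1 breaks and C8-S1 breaks, sulfur dioxide leaves, and the four ring carbons remain as a diene. C6-C2 and C7-C8 rise to double bonds, while C2-C7 drops to a single bond.
B: So the group that changes stands on a carbon with no bond to sulfur?
A: Yes. C7 is bonded to C8, one of the two carbons that hold the sulfur, and it ends up inside the diene, between C2 and C8.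
B: What would one expect from the structures alone?
A: The forecaster pictured C7 as the central atom of a developing allyl-like array. It reasoned that the aryl ring would stabilise the flattened transition state by conjugation with the emerging diene. It reasoned that the oxygen lone pair of the carbonate was already at work in the reactant, and that the centre of an allyl-like array would be a poor place for it. The forecaster expected the 4-methoxyphenyl member to have the lower barrier, and it also guessed the size of the gap. What follows is electronic energy at ωB97M-V/def2-TZVP on geometries from B3LYP-D3(BJ)/def2-SVP in the gas phase wherever nothing else is named, with each barrier counted from the minimum at the reactant end of the path. On the ranking of the two members, the blind forecast that the 4-methoxyphenyl member would have the lower barrier does not hold: the barrier in electronic energy above the minimum at the reactant end of the path at ωB97M-V/def2-TZVP//B3LYP-D3(BJ)/def2-SVP in the gas phase for the methoxycarbonyloxy member, 31.4 kcal/mol, is lower than that for the 4-methoxyphenyl member, 32.6 kcal/mol. The blind forecast of 1.5 kcal/mol for the gap by which the 4-methoxyphenyl member would lie below the other, both barriers taken in electronic energy above the minimum at the reactant end of the path at ωB97M-V/def2-TZVP//B3LYP-D3(BJ)/def2-SVP in the gas phase, came out 2.7 kcal/mol too large.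
B: What separates the two barriers?
A: The barrier in electronic energy above the minimum at the reactant end of the path at ωB97M-V/def2-TZVP//B3LYP-D3(BJ)/def2-SVP in the gas phase of the 4-methoxyphenyl member lies 1.2 kcal/mol above that of the methoxycarbonyloxy member.
B: The group stands on C7, next to C8. The bond to ask about now is C8-S1. How long is it at each saddle point?
A: C8-S1 at the transition state of the 4-methoxyphenyl member, 2.18 Å, is shorter than that bond at the transition state of the methoxycarbonyloxy member, 2.27 Å. The bond orders are of Wiberg's kind, in the IAO basis, at B3LYP-D3(BJ)/def2-SVP. On that scale, the share of its change in bond order that C8-S1 has made at the transition state of the 4-methoxyphenyl member, 46%, is smaller than that at the transition state of the methoxycarbonyloxy member, 52%.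
B: Now C6-S1, at the methylene end.
A: C6-S1 at the transition state of the methoxycarbonyloxy member, 2.33 Å, is shorter than that bond at the transition state of the 4-methoxyphenyl member, 2.39 Å, and the share of its change in bond order that C6-S1 has made at the transition state of the 4-methoxyphenyl member, 60%, is larger than that at the transition state of the methoxycarbonyloxy member, 54%.
B: Within each member, how do the two bonds stand?
A: C6-S1 at the transition state of the methoxycarbonyloxy member, 2.33 Å, is longer than C8-S1, 2.27 Å, and at the transition state of the methoxycarbonyloxy member, C6-S1 and C8-S1 are about equally far along. For the other member, C8-S1 at the transition state of the 4-methoxyphenyl member, 2.18 Å, is shorter than C6-S1, 2.39 Å.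
B: Where on the path do the saddle points lie?
A: The transition state is central in both members.
B: And where does the step end?
A: The reaction energy in electronic energy between the minima at the two ends of the path at ωB97M-V/def2-TZVP//B3LYP-D3(BJ)/def2-SVP in the gas phase for the methoxycarbonyloxy member, 10.4 kcal/mol, is lower than that for the 4-methoxyphenyl member, 15.3 kcal/mol.
B: Does the C8-S1 distance at the transition state go along with the barrier here?
A: In this pair the lower barrier in electronic energy above the minimum at the reactant end of the path at ωB97M-V/def2-TZVP//B3LYP-D3(BJ)/def2-SVP in the gas phase goes with the longer C8-S1 distance at the transition state.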